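Which bonds have to be made and broken in `FC(F)(F)c1cccc([CH2:1][C:9][Cl:6])c1>>FC(F)(F)c1cccc(/[CH:1]=[CH:9]\[Cl:6])c1`? H1-C9 forms and H1-C1 breaks. C1-C9 rises to a double bond. C9-Cl6 is drawn as a single bond on both sides.

The step drawn here, read from left to right, is a 1,2-shift of hydrogen in a singlet carbene.

What is the molecule on the left? It is `FC(F)(F)c1cccc([CH2:1][C:9][Cl:6])c1`, a six-membered aromatic ring with two substituents. One is a trifluoromethyl group. The other is a two-carbon chain, attached at the ring position meta to that group. The chain begins at C1, a methylene carbon, and ends at C9, the carbene carbon.

What does each reacting atom carry at the start? C1 has four neighbours: a ring carbon, C9, H1 and a second hydrogen. C9 has two neighbours: C1 and Cl6. Chlorine therefore sits directly on the carbon that receives the hydrogen, and the aromatic ring sits directly on the carbon that gives it up. The trifluoromethyl group stands on the ring and is attached to neither reacting carbon.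

What is the molecule on the right? It is `FC(F)(F)c1cccc(/[CH:1]=[CH:9]\[Cl:6])c1`, an alkene with the same ring and the same trifluoromethyl group. C1 now has three neighbours: the ring carbon, its second hydrogen and C9. C9 has three neighbours as well: C1, Cl6 and the former H1. As drawn, the ring on C1 and Cl6 on C9 are cis across the double bond.

Which atom moves? H1 passes from C1 to C9, the carbon directly bonded to it. One bond forms and one breaks, and both of them involve H1. Both changes belong to a single step between these two structures, with the double bond between C1 and C9 appearing in the same step. The second hydrogen on C1 stays where it is drawn.

A bond's progress is the share made of its change in Wiberg bond order from end to end of the path; the energies, electronic, in the gas phase, at B3LYP-D3(BJ)/def2-SVP, count from the minimum at the reactant end of the path. The barrier comes to 10.2 kcal/mol, the reaction energy to -64.4 kcal/mol. The saddle point in numbers: H1-C9 1.38 Å (bond order 0.39) and H1-C1 1.28 Å (bond order 0.50). At the saddle point the two forming and breaking bonds have come 41% of their way on the mean; its class, 74 steps computed alike, has a median of 48%, with eight of ten from 38% to 52%: this step lies inside that span. Cut in two at their median reaction energy, -53.6 kcal/mol, these steps part so: the more downhill half has its saddle points at a median of 44%, the other half at 51%: in this class the bonds have come less far at the saddle points of the more downhill steps; this step is of the more downhill half. Its class beside two others computed alike, in the order of their median reaction energies; each gives that median and the median of how far the bonds have come at the saddle points: this step's own class, 74 steps: -53.6 kcal/mol, 48%; 53 steps of the kind a transfer of two hydrogens from an amine borane to an imine: -19.8 kcal/mol, 38%; 34 steps of the kind a [2,3]-sigmatropic rearrangement of a propargylic sulfenate to an allenyl sulfoxide: +4.2 kcal/mol, 50%. Within 10 points of the median of this step's class: there lie eight of ten or more of its steps, and so much a next step of the class has to allow for; less far the more downhill that next step is. At the more reliable ωB97M-V/def2-TZVP the median reaction energy for the [2,3]-sigmatropic rearrangement of a propargylic sulfenate to an allenyl sulfoxide would be about -4 kcal/mol in place of +4.2 kcal/mol, so over half of the steps counted for it are downhill, not uphill.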